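Read from the drawn structures, the step is `C[C:5](=[O:3])[N:7](C(F)(F)F)[Si:9](C)(C)C>>C/[C:5]([O:3][Si:9](C)(C)C)=[N:7]\C(F)(F)F`. On the left, N7 carries a trifluoromethyl group and the silicon Si9 with its three methyl groups, and N7 is bonded to C5. C5 carries a methyl group and a double bond to O3. On the right, Si9 is bonded to O3, while N7 is doubly bonded to C5 and keeps its trifluoromethyl group. Si9-O3 forms and Si9-N7 breaks; N7-C5 rises to a double bond and C5-O3 drops to a single bond.

The step drawn here, read from left to right, is a 1,3-shift of a silyl group from nitrogen to oxygen.

From the structures one would expect a cyclic transition state with Si9 bound to both N7 and O3. The forecaster reasoned that this cyclic arrangement would be the main cost of the barrier. It thought that silicon would tolerate being bound to both atoms, and that this would soften the climb. The forecaster also reasoned that the reaction would release energy, because silicon should favour the bond to oxygen and the nitrogen bearing the trifluoromethyl group should be a weak ligand for silicon.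

What follows is electronic energy at ωB97M-V/def2-TZVP on geometries from B3LYP-D3(BJ)/def2-SVP in the gas phase wherever nothing else is named, with each barrier counted from the reactant at its lowest located minimum. The calculation places the saddle point at a 13.5 kcal/mol barrier in electronic energy above the reactant at its lowest located minimum at ωB97M-V/def2-TZVP//B3LYP-D3(BJ)/def2-SVP in the gas phase. The blind forecast of 22.0 kcal/mol for the barrier in electronic energy above the reactant at its lowest located minimum at ωB97M-V/def2-TZVP//B3LYP-D3(BJ)/def2-SVP in the gas phase lies 8.5 kcal/mol over the calculated value.

The other kinds of energy can now be taken in turn. Zero-point energy enters with a 12.9 kcal/mol barrier in electronic energy with zero-point energy above the reactant at its lowest located minimum at ωB97M-V/def2-TZVP//B3LYP-D3(BJ)/def2-SVP in the gas phase. Enthalpy comes next, with a 12.7 kcal/mol barrier in enthalpy above the reactant at its lowest located minimum at ωB97M-V/def2-TZVP//B3LYP-D3(BJ)/def2-SVP in the gas phase. Harmonic vibrations then yield a 12.8 kcal/mol barrier in free energy (harmonic, 1 atm) above the reactant at its lowest located minimum at ωB97M-V/def2-TZVP//B3LYP-D3(BJ)/def2-SVP in the gas phase.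

The treatment of low modes after Grimme gives each vibration an entropy between that of a harmonic oscillator and that of a free rotor, closer to the rotor the softer the vibration, while zero-point energy and enthalpy stay harmonic. This treatment yields a 12.9 kcal/mol barrier in free energy (low modes after Grimme, 1 atm) above the reactant at its lowest located minimum at ωB97M-V/def2-TZVP//B3LYP-D3(BJ)/def2-SVP in the gas phase. The other standard state appears in a 12.8 kcal/mol barrier in free energy (harmonic, 1 M) above the reactant at its lowest located minimum at ωB97M-V/def2-TZVP//B3LYP-D3(BJ)/def2-SVP in the gas phase. Its counterpart for the softened modes is a 12.9 kcal/mol barrier in free energy (low modes after Grimme, 1 M) above the reactant at its lowest located minimum at ωB97M-V/def2-TZVP//B3LYP-D3(BJ)/def2-SVP in the gas phase.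

The path ends with a reaction energy in electronic energy between the minima at the two ends of the path at B3LYP-D3(BJ)/def2-SVP in the gas phase that comes to -1.5 kcal/mol. The same two ends show a reaction energy in electronic energy between the minima at the two ends of the path at ωB97M-V/def2-TZVP//B3LYP-D3(BJ)/def2-SVP in the gas phase that comes to -4.1 kcal/mol. The two sides also have a reaction energy in electronic energy between the separate, relaxed molecules of the two sides at ωB97M-V/def2-TZVP//B3LYP-D3(BJ)/def2-SVP in the gas phase that comes to -4.1 kcal/mol. The blind forecast of -8.0 kcal/mol for the reaction energy in electronic energy between the separate, relaxed molecules of the two sides at ωB97M-V/def2-TZVP//B3LYP-D3(BJ)/def2-SVP in the gas phase lies 3.9 kcal/mol under the calculated value.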